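`C[C:1](=[C:8]=[O:2])[CH2:9][O:5]N`

Let me start with the bonds. O5-C8 forms. C9-O5 breaks. That is the whole move as drawn: the oxygen O5, which carries the amino group, leaves the methylene carbon C9 and lands on the ketene carbon C8.

I read the reactant, `C[C:1](=[C:8]=[O:2])[CH2:9][O:5]N`. C1 bears a methyl group, the cumulated carbon C8 with its oxygen O2, and C9. O5 hangs on C9. In the product, `C[C:1]([C:8](=[O:2])[O:5]N)=[CH2:9]`, C8 is a carbonyl carbon bonded to O5, and C9 is a terminal methylene.

The other bonds go along. C1-C8 drops to a single bond. C9-C1 rises to a double bond. O2 stays attached to C8 throughout.

Now the shape. O5 has to reach C8 while still held by C9, and C1 links those two carbons. At the saddle point C1, C8, O5 and C9 make up a ring of four atoms. O2 lies outside that ring, on C8.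

The geometries I work with are the saddle point and the minima on both sides, optimised at B3LYP-D3(BJ)/def2-SVP. Every other level is a single point on those structures.

What do I want to know? How high is the barrier for this shift of O5? What does the step give back in energy? And what number does each of the other levels attach to this same saddle point?

I need a convention before any energy: what follows is electronic energy at B3LYP-D3(BJ)/def2-SVP in the gas phase wherever nothing else is named, with each barrier counted from the minimum at the reactant end of the path.

At the geometry's own level the calculation finds a barrier of 43.4 kcal/mol in electronic energy above the minimum at the reactant end of the path at B3LYP-D3(BJ)/def2-SVP in the gas phase. For the two ends of the path I note a reaction energy of -26.6 kcal/mol in electronic energy between the minima at the two ends of the path at B3LYP-D3(BJ)/def2-SVP in the gas phase.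

Now I turn to the second level. That single point yields a barrier of 43.9 kcal/mol in electronic energy above the minimum at the reactant end of the path at B3LYP/def2-SVP//B3LYP-D3(BJ)/def2-SVP in the gas phase. Its companion is a reaction energy of -26.5 kcal/mol in electronic energy between the minima at the two ends of the path at B3LYP/def2-SVP//B3LYP-D3(BJ)/def2-SVP in the gas phase. To set the two side by side, at B3LYP-D3(BJ)/def2-SVP, in electronic energy, the D3(BJ) dispersion term moves the barrier, counted from the minimum at the reactant end of the path, by 0.5 kcal/mol, which counts as about the same.

Then the third level. Here I get a barrier of 50.4 kcal/mol in electronic energy above the minimum at the reactant end of the path at M06-2X/def2-TZVP//B3LYP-D3(BJ)/def2-SVP in the gas phase. The step comes with a reaction energy of -25.0 kcal/mol in electronic energy between the minima at the two ends of the path at M06-2X/def2-TZVP//B3LYP-D3(BJ)/def2-SVP in the gas phase. Set against the geometry's own level, going from B3LYP-D3(BJ)/def2-SVP to M06-2X/def2-TZVP//B3LYP-D3(BJ)/def2-SVP, in electronic energy in the gas phase, raises the barrier, counted from the minimum at the reactant end of the path, by 6.9 kcal/mol.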